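Seeing `Cc1cc(C)c(-n2c3nc(C(F)(F)F)c(CN4CCC[C@@H]4Cc4ccccc4)n3c[c:5]2[Cl:7])c(c1)C.[NH:1]1CCCC1>>c1ccc(C[C@@H]2N(Cc3n4c[c:5]([NH+:1]5CCCC5)n(-c5c(cc(cc5C)C)C)c4nc3C(F)(F)F)CCC2)cc1.[Cl-:7]`, the forecaster reasoned that nothing in the gas phase would stabilise the separating charges of a ring-bound ammonium cation and a chloride anion, apart from the attraction between the two ions. What happens here is an attack by a neutral amine on a chlorine-bearing heteroaryl carbon.

What has to be known about C5 before anything can be said of the barrier? The forecaster judged it a poor electrophile. The lone pair of the nitrogen bearing the aryl group was thought to feed into the five-membered ring. Addition at C5 would push negative charge onto the neighbouring ring carbon, and no acceptor could hold it directly there. The forecaster reasoned that the trifluoromethyl group on the other ring would help only through a general inductive pull. The ortho-methylated aryl group beside C5 should add some cost to the approach of the pyrrolidine.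

Would an addition intermediate have to be reckoned with? The forecaster expected none, only a single concerted event with C5 pyramidalised. The forecaster assumed that chloride would depart reasonably well and that it would carry the developing negative charge. The transition state should then be late and product-like. The carbon-chlorine bond should be strongly stretched, while C5-N1 should be almost formed but longer than a normal ammonium bond. An unactivated ring, a neutral nucleophile and the gas phase should all push the barrier up, the forecaster concluded.

What does the calculation say to all this? The energies and geometries come from a neural network potential, OrbMol v2. Energies are gas-phase electronic energy, counted from the complex of the two partners.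

The first thing to settle is the balance between the two sides of the step, and there the computation returns a 0.2 kcal/mol reaction energy from start to end of the path, the products staying together as an ion pair. How high is the climb between them? The answer is a barrier that comes to 38.6 kcal/mol. The blind guess of 47.0 kcal/mol for the barrier was 8.4 kcal/mol too high. Only one starting conformer and arrangement of the partners was followed.

That leaves the structure at the top, and a sceptic wants two measures of it. How far have the two bonds changed there? Wiberg bond orders and charges come from GFN2-xTB. The calculation assigns a bond order of 0.58 for C5-N1 in the transition structure and a bond order of 0.70 for C5-Cl7.

Now the lengths, beginning with the new bond. What value marks it once formed? The optimised structure shows C5-N1 at 1.44 Å in the path's last minimum. And the forming bond at the top? Here the geometry has C5-N1 at 1.75 Å in the transition structure. The forecast of 1.62 Å for C5-N1 lay 0.13 Å too short.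

What remains is the bond to chlorine, which needs a reference value of its own. The computed geometry of the substrate has C5-Cl7 of length 1.70 Å at the start of the path. Next comes C5-Cl7 at 1.97 Å at the saddle. The forecast of 2.35 Å for C5-Cl7 ended up 0.38 Å too long. The potential mimics ωB97M-V/def2-TZVPD. To agree with DFT on steps of this kind, the energy of the saddle point was lowered by three tenths of a kcal/mol.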